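`C/[N:2]=[CH:3]/[C:4]([N+](=O)[O-])=[C:7](/C)[CH3:9]>>C[NH:2]/[CH:3]=[C:4](/[N+](=O)[O-])[C:7](C)=[CH2:9]`

`CC(C)[C:4](/[CH:3]=[N:2]/C)=[C:7](\C)[CH3:9]>>CC(C)/[C:4](=[CH:3]/[NH:2]C)[C:7](C)=[CH2:9]`

The two reactions drawn here belong to one class: read from left to right, each is a [1,5] sigmatropic shift of hydrogen from a methyl group, cis to the imine carbon and facing the lone pair of nitrogen, to the nitrogen of a 1-azadiene, giving a dienamine.

One group separates the two reactions: C4 carries a nitro group, bound through its nitrogen, in the nitro member and an isopropyl group in the isopropyl member. The rest of the drawing is shared. Each starting molecule is an imine: N2 carries a methyl group and is double-bonded to C3, and C3 carries one hydrogen. C3 is joined to C4, and C4 is double-bonded to C7. C7 carries two methyl groups, and the carbon of one of them is C9, which bears H9. In both reactions H9-C9 breaks and H9-N2 forms. In the same step C3-N2 drops to a single bond, C4-C3 rises to a double bond, C7-C4 drops to a single bond and C9-C7 rises to a double bond. The changed group therefore sits on the middle atom of the chain from N2 to C9. C4 keeps the same three neighbours, and the group's own bond to it stays a single bond. Each product is a dienamine: N2 holds its methyl group and the former H9, C3 keeps its hydrogen, and C9 is a methylene end on C7, which keeps its other methyl group.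

At 1.0 kcal/mol or less a gap counts as too close to call; every barrier below is an electronic energy in the gas phase; both members' barriers are counted from the reactant at its lowest located minimum; the geometries come from B3LYP-D3(BJ)/def2-SVP for both levels.

At B3LYP-D3(BJ)/def2-SVP the calculation gives 19.9 kcal/mol for the nitro member and 24.0 kcal/mol for the isopropyl member; between the two lies a gap of 4.1 kcal/mol, the nitro member being the lower.

At ωB97M-V/def2-TZVP the barrier is 24.5 kcal/mol for the nitro member and 27.9 kcal/mol for the isopropyl member: the two lie 3.4 kcal/mol apart, and the nitro member has the lower barrier.

With the change of level the nitro member's barrier moves by +4.6 kcal/mol and the isopropyl member's by +3.9 kcal/mol; with its sign, as the isopropyl member's barrier less the nitro member's, the gap reads +4.1 kcal/mol and then +3.4 kcal/mol: a move of 0.7 kcal/mol.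

With 59 pairs of 47 reactions of this class counted, barriers move by 3.9 kcal/mol in the median, gaps by 0.3 kcal/mol, each taken without its sign; in eight of ten pairs the gap moves by 0.8 kcal/mol at most; of the 44 pairs whose gap is called at B3LYP-D3(BJ)/def2-SVP, the order at ωB97M-V/def2-TZVP is the same in 39, the reverse in none and too close to call in 5; the count takes in this pair too.

If a further pair of this class is in question, the gap at ωB97M-V/def2-TZVP is usually found within 0.8 kcal/mol of the gap at B3LYP-D3(BJ)/def2-SVP; a barrier by itself moves by 3.9 kcal/mol in the median, at least twice as far as a gap (0.3 kcal/mol); the 0.8 kcal/mol comes from the spread of the gaps' moves and says nothing of the error of either level.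

This pair's own move of the gap, 0.7 kcal/mol, lies within the 0.8 kcal/mol that covers eight cases of ten; the nitro member has the lower barrier at B3LYP-D3(BJ)/def2-SVP and at ωB97M-V/def2-TZVP alike: the order holds.

How often such an estimate holds was counted on some computed cases of the class; for further cases it may hold less often.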